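What sits on the reacting atoms? In `C[C:7]#[N+:9][CH2-:4]` a methyl group stands on C7, and C4 is a methylene end joined to N9. In `C/[CH:6]=[CH:2]\CC#N` C6 bears a methyl group, and C2 bears a methylene that carries the cyano group, so the cyano group stands one carbon away from the double bond. The product is `C[C:7]1=[N:9][CH2:4][C@@H:2](CC#N)[C@H:6]1C`. The drawing demands two new bonds: C7-C6 forms, C4-C2 forms, C7-N9 drops to a double bond, and C6-C2 drops to a single bond. The product holds a five-membered ring.

The step drawn here, read from left to right, is a 1,3-dipolar cycloaddition of a nitrile ylide to an alkene.

What should such a step cost? The forecaster reasoned that the dipole would be high in energy. It expected little distortion on the way to the bent geometry, even with an unconjugated alkene. The forecaster judged that the methyl group on C7 should help. It expected the alkyl groups on C2 and C6 to work against that, and it reasoned that the effects would roughly cancel. And what should the end of the path look like? The forecaster expected the step to release energy because two pi bonds, one of them in a charge-separated ylide, would give way to two carbon-carbon single bonds. It also expected the costs of forming the ring to be small beside that gain.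

Before any number can answer, the terms must be fixed. Unless the sentence names something else, read every energy as electronic energy at ωB97M-V/def2-TZVP on geometries from B3LYP-D3(BJ)/def2-SVP in the gas phase and every barrier as measured from the separated molecules. So how high is the saddle point? The calculation places it at a barrier of 5.2 kcal/mol above the separated molecules, in electronic energy at ωB97M-V/def2-TZVP//B3LYP-D3(BJ)/def2-SVP in the gas phase. The blind forecast of 9.0 kcal/mol for the barrier in electronic energy above the separated molecules at ωB97M-V/def2-TZVP//B3LYP-D3(BJ)/def2-SVP in the gas phase proved 3.8 kcal/mol too high.

Is bare electronic energy the right quantity to quote, though? Zero-point energy is the vibrational energy that a molecule keeps even at absolute zero. With that term included, the saddle point stands at a barrier of 6.3 kcal/mol above the separated molecules, in electronic energy with zero-point energy at ωB97M-V/def2-TZVP//B3LYP-D3(BJ)/def2-SVP in the gas phase. What does enthalpy say? It brings a barrier of 5.7 kcal/mol above the separated molecules, in enthalpy at ωB97M-V/def2-TZVP//B3LYP-D3(BJ)/def2-SVP in the gas phase. Free energy is the next thing to ask about, and it comes out as a barrier of 17.1 kcal/mol above the separated molecules, in free energy (harmonic, 1 M) at ωB97M-V/def2-TZVP//B3LYP-D3(BJ)/def2-SVP in the gas phase. Does the treatment of the low modes matter? The answer to that is a barrier of 17.4 kcal/mol above the separated molecules, in free energy (low modes after Grimme, 1 M) at ωB97M-V/def2-TZVP//B3LYP-D3(BJ)/def2-SVP in the gas phase.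

How far does the answer depend on the level of theory, with the geometries left alone? One set of structures, the saddle point and the minima on both sides as optimised at B3LYP-D3(BJ)/def2-SVP, gives a barrier in electronic energy above the separated molecules in the gas phase of 2.0 kcal/mol at B3LYP-D3(BJ)/def2-SVP, 4.2 kcal/mol at B3LYP-D3(BJ)/def2-TZVP, 5.2 kcal/mol at ωB97X-D/6-311+G(d,p), 4.2 kcal/mol at ωB97X-D/def2-SVP and 5.2 kcal/mol at ωB97M-V/def2-TZVP.

What of a surrounding medium? Two continuum models remain to be asked about. For the first, the barrier, counted from the separated molecules, rises by 2.4 kcal/mol on the way from the gas phase into the SMD (solvation model based on density) continuum model of toluene, at B3LYP-D3(BJ)/def2-SVP, in electronic energy. For the second, the barrier, counted from the separated molecules, rises by 3.5 kcal/mol on the way from the gas phase into the SMD (solvation model based on density) continuum model of acetonitrile, at B3LYP-D3(BJ)/def2-SVP, in electronic energy.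

Where does the step lead? The path carries a -71.1 kcal/mol reaction energy between the minima at the two ends of the path, in electronic energy at ωB97M-V/def2-TZVP//B3LYP-D3(BJ)/def2-SVP in the gas phase. The step delivers a -78.9 kcal/mol reaction energy between the separate, relaxed molecules of the two sides, in electronic energy at ωB97M-V/def2-TZVP//B3LYP-D3(BJ)/def2-SVP in the gas phase. The blind forecast of -57.0 kcal/mol for the reaction energy in electronic energy between the separate, relaxed molecules of the two sides at ωB97M-V/def2-TZVP//B3LYP-D3(BJ)/def2-SVP in the gas phase proved 21.9 kcal/mol too high.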